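Notes to self on the hydroxyl shift in `[CH:2]#[C:3][C@@:1](C)([OH:9])C#N`. On seeing the structures, the forecaster thought of a hydroxyl group that would have to hop from one side of an alkyne to the other. The forecaster pictured O9 bridging C1 and C2 over C3 in a tight four-centre arrangement. It reasoned that the alkyne would have to bend hard to bring C2 within reach of the oxygen, and it reasoned that this geometric demand should make the step very expensive. The forecaster argued that the cyano group and the methyl group on C1 could help only slightly, so it expected a very costly barrier all the same. The forecaster reasoned that the lone pairs of the oxygen should let it hold on to both carbons at once, so it expected two carbon-oxygen distances close to each other and both stretched beyond a normal single bond. The breaking one was expected to be slightly the longer of the two. On the look of the saddle point, the forecaster concluded that it should be central.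

Now what I can read off the drawings myself. The labelled reaction is `C[C@:1](C#N)([C:3]#[CH:2])[OH:9]>>C[C:1](C#N)=[C:3]=[CH:2][OH:9]`. In the reactant, C1 carries four things: the methyl group, the cyano group, the ethynyl unit through C3, and the hydroxyl oxygen O9. C2 is the terminal alkyne carbon and bears one hydrogen. In the product `C[C:1](=[C:3]=[CH:2][OH:9])C#N`, the oxygen sits on C2, and C1, C3 and C2 make up an allene. So O9-C2 forms and C1-O9 breaks. C1-C3 rises to a double bond. The triple bond between C3 and C2 is drawn as a double bond in the product. The hydrogen stays on O9 on both sides. The reacting atoms C1, C3, C2 and O9 make a ring of four at the transition state. One molecule in, one molecule out.

Before any number, where the numbers come from.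

The energies at B97-D3/def2-mSVP are enthalpies in the gas phase, each side as the set optimised it: the energies and the saddle point come from the data set of Grambow, Pattanaik and Green, which checked that the motion of the imaginary mode fits the bonds that change and reports no path followed down from the saddle point. Ours, at B3LYP-D3(BJ)/def2-SVP on the set's geometries, are the bond orders (Wiberg, IAO basis), the IAO charges and any energy named at that level.

Geometry of the ring comes next. For reference, the calculation gives C1-O9 measuring 1.43 Å in the reactant, and for the new bond it gives O9-C2 measuring 1.37 Å in the product. At the saddle point the calculation gives 1.83 Å for O9-C2 and 1.81 Å for C1-O9 at the transition state. Side by side: O9-C2 at the transition state, 1.83 Å, and C1-O9, 1.81 Å, are about the same.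

Bond orders for the two carbon-oxygen contacts are worth writing down too. The calculation gives an O9-C2 bond order of 0.52 at the transition state and a C1-O9 bond order of 0.57. For the carbon skeleton it gives a C3-C2 bond order of 2.17 and a C1-C3 bond order of 1.14. As shares of the whole change: O9-C2 stands at 47% of its change in bond order, and C1-O9 stands at 41% of its change in bond order. Averaged: on average the two forming and breaking bonds stand at 44% of their change in bond order.

A look at the charges, since the forecaster spoke of C1 and the departing oxygen. For the carbon the calculation gives C1 with a charge of 0.21 e in the reactant and C1 with a charge of 0.23 e at the transition state. For the oxygen it gives O9 with a charge of -0.50 e in the reactant and O9 with a charge of -0.51 e at the transition state. The terminal carbon is the third atom to note, and here the calculation gives C2 with a charge of -0.19 e in the reactant and C2 with a charge of -0.03 e at the transition state.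

Now the energies. The calculation gives a barrier above the reactant that comes to 54.8 kcal/mol. For the whole step it gives a reaction energy of -12.7 kcal/mol. For the way back it gives a reverse barrier of 67.5 kcal/mol above the product.

Verdicts, item by item. On the height of the barrier: the blind forecast of 58.0 kcal/mol for the barrier came out 3.2 kcal/mol too high. On the forming bond: the blind forecast of 1.92 Å for O9-C2 at the transition state came out 0.09 Å too long, which counts as a hit. On the breaking bond: the forecast of 2.00 Å for C1-O9 came out 0.19 Å too long. On the position of the saddle point: the blind forecast that the transition state would be central holds: the saddle point is central.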